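On the left of `COC(=O)C[N+:4](=[CH2:8])[O-:9].C1CC1[N:3]=[CH2:1]>>COC(=O)C[N:4]1[CH2:8][N:3](C2CC2)[CH2:1][O:9]1`, N4 bears a positive formal charge and O9 a negative one. N4 holds three neighbours: O9, the methylene end C8, joined by a double bond, and a methylene carbon that leads on to a methyl ester. In the second molecule, the nitrogen N3 carries a cyclopropyl group, and a double bond joins N3 to the methylene end C1. Neither C8 nor C1 bears any group beyond its hydrogens.

As drawn, from left to right, this step is a 1,3-dipolar cycloaddition of a nitrone to an imine.

Two bonds form, C8-N3 and O9-C1. C8-N4 drops to a single bond, and N3-C1 drops to a single bond. The ester group stays on its side chain, and the cyclopropyl group stays on N3. The product as drawn holds a five-membered ring. Its members, in ring order, are N4, C8, N3, C1 and O9. Neither N4 nor O9 carries a formal charge in it. In the product N3 holds three neighbours: C8, C1 and the cyclopropyl carbon. N4 holds C8, O9 and the methylene carbon of the ester side chain. O9 now has two neighbours, N4 and C1.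

Where on the path does the transition state lie? The transition state is reached at 48% of the stretch of the path in which the bonds change. The path has a single stage.

Bond orders are Wiberg bond orders in the IAO basis. How far have the bond changes come at that point? Judged by how far the bond changes have come at the transition state, 39% on average (under 40% early, over 60% late), the transition state is early; the per cent of the stretch says where it lies on the way, which is another measure. The transition state is endo: the cyclopropyl group on N3 points to the side of N4, the dipole's middle atom.

Unless something else is named, barriers are counted from the complex of the two partners and given in electronic energy, in the gas phase, at B3LYP-D3(BJ)/def2-SVP. What separates C8 from N3, and O9 from C1, at the top of the climb? Once 48% of the stretch of the path in which the bonds change lies behind, the electronic energy at B3LYP-D3(BJ)/def2-SVP in the gas phase has come to 11.7 kcal/mol above the complex of the two partners; C8-N3 measures 1.97 Å (bond order 0.43), O9-C1 measures 2.13 Å (0.34). The climb comes out as an 11.7 kcal/mol barrier at B3LYP-D3(BJ)/def2-SVP in the gas phase, in electronic energy, above the complex of the two partners. Beside it stands a 13.3 kcal/mol barrier at ωB97M-V/def2-TZVP//B3LYP-D3(BJ)/def2-SVP in the gas phase, in electronic energy, above the complex of the two partners.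

Where do the same four atoms stand beyond the transition state? Once 73% of the stretch of the path in which the bonds change lies behind, the electronic energy at B3LYP-D3(BJ)/def2-SVP in the gas phase has come to 1.7 kcal/mol above the complex of the two partners; C8-N3 measures 1.61 Å (bond order 0.83), O9-C1 measures 1.94 Å (0.58). From the point at 73% of that stretch the energy has 18.9 kcal/mol yet to fall to the minimum at the product end of the path. The step has a reaction energy of -17.2 kcal/mol at B3LYP-D3(BJ)/def2-SVP in the gas phase, in electronic energy, between the minima at the two ends of the path.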